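In `CC(=O)[N-:9]/[N+:4](C)=[N:1]/C(F)(F)F.CC(=O)[C:3]#[CH:6]>>CC(=O)[N:9]1[N:4](C)[N:1](C(F)(F)F)[C:3](C(C)=O)=[CH:6]1` the bonds that have to be made are N1-C3 and N9-C6, and no drawn bond has to break outright: N1-N4 drops to a single bond, and C3-C6, a triple bond on the left, is drawn as a double bond on the right. The step drawn here, read from left to right, is a 1,3-dipolar cycloaddition of an azimine to an alkyne. The azimine is an open chain of three nitrogen atoms. N9, at one end of the chain, carries an acetyl group and a formal negative charge. N4, the middle atom, carries a methyl group and a formal positive charge. N1, at the other end, carries a trifluoromethyl group. In the alkyne, C3 carries an acetyl group and C6 carries a hydrogen atom. The new bond N1-C3 joins the nitrogen bearing the trifluoromethyl group to the alkyne carbon bearing the acetyl group. The new bond N9-C6 joins the nitrogen bearing the other acetyl group to the alkyne carbon bearing the hydrogen atom. The product is a neutral five-membered ring made of N9, N4, N1, C3 and C6, in which the three nitrogen atoms stand next to one another and each has three single bonds. One level serves throughout, B3LYP-D3(BJ)/def2-SVP, and the energies are electronic; every structure stays as optimised in the gas phase; a solvent model changes the energy alone; barriers are heights above the separated molecules. From the gas phase to a conductor-like polarizable continuum model of acetonitrile this step's barrier goes from 2.4 kcal/mol to 4.5 kcal/mol; the shift with the change of medium is +2.1 kcal/mol. In the class as counted, 406 steps, the median of the shifts is +3.6 kcal/mol, and +1.4 kcal/mol to +5.9 kcal/mol is the span of eight in ten; this step is one of the counted; it lies within that span. When a further step of the class is taken up, add 3.6 kcal/mol to the value in the gas phase, and the result estimates that step's barrier in the conductor-like model of acetonitrile; the margin on that is 2.3 kcal/mol, the span's greatest distance from the median; the margin is on the shift alone, not on how true the continuum model is; at 2.3 kcal/mol the margin is over half of the median's 3.6 kcal/mol: the rule says which way the barrier shifts rather than how far. This step's barrier by the rule is 2.4 kcal/mol plus 3.6 kcal/mol, which is 6.0 kcal/mol; the barrier computed in the conductor-like model of acetonitrile is 4.5 kcal/mol, a distance of 1.5 kcal/mol, inside the margin; had nothing been added, 2.1 kcal/mol would lie between the two. This step's gas-phase barrier is better taken from ωB97M-V/def2-TZVP, which on the same geometries gives 9.7 kcal/mol.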